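In `CC[C:8](C)=[N+:5]=[N-:4]`, C8 carries an ethyl group and a methyl group and is bonded to N5, and N4 stands at the end of the chain, bonded to N5 alone. In `O=C(C(F)(F)F)[CH:1]=[CH2:6]`, C1 carries the carbonyl group with its trifluoromethyl group, and C6 is the methylene end of the double bond. Each molecule offers two ends: C8 and N4 on one side, C1 and C6 on the other.

Two ends can meet two ends in two ways, and each way closes a five-membered ring of C8, N5, N4, C1 and C6. One pairing joins C8 to C1 and N4 to C6: C8-C1 and N4-C6 form, as in `CC[C:8](C)=[N+:5]=[N-:4].O=C(C(F)(F)F)[CH:1]=[CH2:6]>>CC[C@@:8]1(C)[N:5]=[N:4][CH2:6][C@@H:1]1C(=O)C(F)(F)F`. The opposite pairing joins C8 to C6 and N4 to C1: C8-C6 and N4-C1 form, as in `CC[C:8](C)=[N+:5]=[N-:4].O=C(C(F)(F)F)[CH:1]=[CH2:6]>>CC[C@@:8]1(C)[N:5]=[N:4][C@H:1](C(=O)C(F)(F)F)[CH2:6]1`. Either way C1-C6 drops to a single bond and C8-N5 drops to a single bond.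

Each pairing splits again. C8 and C1 both become stereocentres in the ring, and the two products of a pairing differ in the configuration at C8. Paths 3 and 4 lead to `CC[C@@]1(C)N=NC[C@@H]1C(=O)C(F)(F)F` and `CC[C@]1(C)N=NC[C@@H]1C(=O)C(F)(F)F`; paths 1 and 2, on the opposite pairing, lead to `CC[C@@]1(C)C[C@@H](C(=O)C(F)(F)F)N=N1` and `CC[C@]1(C)C[C@@H](C(=O)C(F)(F)F)N=N1`. Four paths leave the same two molecules.

On the terms used from here on: bond orders are Wiberg bond orders in the IAO basis and charges are IAO charges, at B3LYP-D3(BJ)/def2-SVP. Three questions stand open. How far have the new bonds come at each transition state? How high is each barrier? What goes with the barrier across the four paths?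

In all four transition states the reacting atoms form a ring of five atoms, and the carbonyl group on C1 is s-cis to the reacting C1-C6 double bond. In the calculation, path 3 has C8-C1 at 2.43 Å and N4-C6 at 2.01 Å at the transition state of path 3. Path 4 comes to C8-C1 at 2.42 Å and N4-C6 at 2.01 Å at the transition state of path 4. On the opposite pairing, path 1 shows C8-C6 at 2.16 Å and N4-C1 at 2.56 Å at the transition state of path 1. Path 2 shows C8-C6 at 2.16 Å and N4-C1 at 2.55 Å at the transition state of path 2. Where do these structures stand on the way to the ring? The transition state is early in all four paths.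

Next the heights. Barriers are counted from the separated molecules; unless something else is named they are given in electronic energy, in the gas phase, at ωB97M-V/def2-TZVP//B3LYP-D3(BJ)/def2-SVP. As the calculation has them, in rising order of the barrier in electronic energy above the separated molecules at ωB97M-V/def2-TZVP//B3LYP-D3(BJ)/def2-SVP in the gas phase: path 1, -1.1 kcal/mol, and path 2, -0.6 kcal/mol, about the same; path 4, 2.8 kcal/mol, and path 3, 3.0 kcal/mol, about the same. Within the pairing of paths 1 and 2, the barrier in electronic energy above the separated molecules at ωB97M-V/def2-TZVP//B3LYP-D3(BJ)/def2-SVP in the gas phase of path 1 and that of path 2 lie 0.5 kcal/mol apart, which counts as about the same. Path 1 and path 2 lie too close to name a winner. Between the pairings, the barrier in electronic energy above the separated molecules at ωB97M-V/def2-TZVP//B3LYP-D3(BJ)/def2-SVP in the gas phase of path 1 lies 4.1 kcal/mol below that of path 3. Path 4 enters the same comparison: the barrier in electronic energy above the separated molecules at ωB97M-V/def2-TZVP//B3LYP-D3(BJ)/def2-SVP in the gas phase of path 1 lies 3.9 kcal/mol below that of path 4.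

The products come next. As computed, in rising order of the reaction energy in electronic energy between the separate, relaxed molecules of the two sides at ωB97M-V/def2-TZVP//B3LYP-D3(BJ)/def2-SVP in the gas phase: path 3, -42.4 kcal/mol; path 4, -41.3 kcal/mol, and path 1, -40.9 kcal/mol, and path 2, -40.5 kcal/mol, about the same.

What sets the transition states apart? Which of the two new bonds has come further on paths 1 and 2? At the transition state of path 1, N4-C1 is less advanced than C8-C6, and at the transition state of path 2, C8-C6 is further along than N4-C1.

Then the charges. Path 1 has a charge of -0.06 e on N4 at the transition state of path 1, and path 3 has a charge of -0.08 e on N4 at the transition state of path 3. Now the atom that carries the ethyl and methyl groups: in rising order of the charge on C8 at the transition state: path 1, 0.04 e, and path 2, 0.04 e, about the same; path 3, 0.07 e, and path 4, 0.07 e, about the same.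

Does the charge on C8 at the transition state go along with the barrier?

Among the four paths, in every pair that differs in both, the lower barrier in electronic energy above the separated molecules at ωB97M-V/def2-TZVP//B3LYP-D3(BJ)/def2-SVP in the gas phase goes with the less positive charge on C8 at the transition state.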